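`Fc1c(F)c(F)c([C:6]([S:7][CH2:9][CH:4]=[CH2:2])=[CH2:3])c(F)c1F`

I start with what is drawn. C6 carries a benzene ring with five fluorine atoms, and that ring is the only substituent on the reacting chain. C6 also holds the methylene end C3 by a double bond and the sulfur S7 by a single bond. S7 is joined to C9, a methylene group. C9 is joined to C4, a plain alkene carbon with one hydrogen, and C4 is double-bonded to the methylene end C2. No fluorine stands on any reacting atom.

Here is the step: `Fc1c(F)c(F)c([C:6]([S:7][CH2:9][CH:4]=[CH2:2])=[CH2:3])c(F)c1F>>Fc1c(F)c(F)c([C:6](=[S:7])[CH2:3][CH2:2][CH:4]=[CH2:9])c(F)c1F`. As drawn, from left to right, this step is a Claisen-type [3,3]-sigmatropic rearrangement of an allyl vinyl or allyl aryl ether, sulfide or amine.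

I walk through it. C3-C2 forms. S7-C9 breaks. C6-S7 rises to a double bond, and C3-C6 drops to a single bond. C9-C4 rises to a double bond, and C4-C2 drops to a single bond. The sulfur ends up in a thione group on C6, and the chain ends in a new alkene.

Now the calculation. At the saddle point the reacting atoms form a ring of six atoms, in a boat shape. That saddle point and the minima on both sides were optimised at B3LYP-D3(BJ)/def2-SVP. Every other level here is a single point on those geometries.

Two questions are open. How high is the barrier at each level? How far does the number differ from one level to the next?

I fix the convention now: unless something else is named, an energy here is an electronic energy at B3LYP-D3(BJ)/def2-SVP in the gas phase and a barrier is counted from the reactant at its lowest located minimum.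

I take the shifts before the barriers, and I begin with a new functional and a compact basis set. Going from B3LYP-D3(BJ)/def2-SVP to M06-2X/6-31G(d)//B3LYP-D3(BJ)/def2-SVP, in electronic energy in the gas phase, raises the barrier, counted from the reactant at its lowest located minimum, by 3.4 kcal/mol. Now I keep that functional and change only its basis set. Going from B3LYP-D3(BJ)/def2-SVP to M06-2X/def2-TZVP//B3LYP-D3(BJ)/def2-SVP, in electronic energy in the gas phase, raises the barrier, counted from the reactant at its lowest located minimum, by 6.0 kcal/mol. Next comes another functional with a basis set of its own. Going from B3LYP-D3(BJ)/def2-SVP to ωB97X-D/6-311+G(d,p)//B3LYP-D3(BJ)/def2-SVP, in electronic energy in the gas phase, raises the barrier, counted from the reactant at its lowest located minimum, by 7.9 kcal/mol.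

Now the barriers themselves, in the same order. In the calculation, the barrier in electronic energy above the reactant at its lowest located minimum in the gas phase, always with the saddle point and the minima on both sides as optimised at B3LYP-D3(BJ)/def2-SVP, comes to 24.1 kcal/mol at B3LYP-D3(BJ)/def2-SVP, 27.5 kcal/mol at M06-2X/6-31G(d), 30.1 kcal/mol at M06-2X/def2-TZVP and 32.0 kcal/mol at ωB97X-D/6-311+G(d,p).

I turn to the product end of the path. The calculation places the step at a reaction energy of -3.9 kcal/mol at B3LYP-D3(BJ)/def2-SVP in the gas phase, in electronic energy, between the reactant and the product, each at its lowest located minimum. Then comes a reaction energy of -4.4 kcal/mol at M06-2X/6-31G(d)//B3LYP-D3(BJ)/def2-SVP in the gas phase, in electronic energy, between the reactant and the product, each at its lowest located minimum. Next stands a reaction energy of -1.3 kcal/mol at M06-2X/def2-TZVP//B3LYP-D3(BJ)/def2-SVP in the gas phase, in electronic energy, between the reactant and the product, each at its lowest located minimum. The series closes with a reaction energy of -3.2 kcal/mol at ωB97X-D/6-311+G(d,p)//B3LYP-D3(BJ)/def2-SVP in the gas phase, in electronic energy, between the reactant and the product, each at its lowest located minimum.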